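`C[N+:3]([C-:6](c1ccccc1F)[CH:7]=[CH2:9])=[CH2:4]>>C[N:3]1[C:6](c2ccccc2F)=[CH:7][CH2:9][CH2:4]1`

`C[N+:3]([C-:6](c1cccc(C(F)(F)F)c1)[CH:7]=[CH2:9])=[CH2:4]>>C[N:3]1[C:6](c2cccc(C(F)(F)F)c2)=[CH:7][CH2:9][CH2:4]1`

The pair shown is made of two reactions of a single class: from left to right as drawn, a 1,5-electrocyclisation of a C-vinyl azomethine ylide each time.

The single change between the two reactions is the aryl group on C6: a 2-fluorophenyl group in the 2-fluorophenyl member, a 3-(trifluoromethyl)phenyl group in the 3-(trifluoromethyl)phenyl member. On the left-hand side of each reaction stands an open chain: N3 carries a formal positive charge and a double bond to the methylene carbon C4, while C6, bonded to N3, carries a formal negative charge and bears the vinyl group of C7 and C9. On the right-hand side stands a neutral five-membered ring of N3, C4, C9, C7 and C6. In both reactions, C4-C9 is the new bond, and it closes the ring. N3-C4 drops to a single bond, C7-C9 drops to a single bond, and C6-C7 rises to a double bond. The formal charges on N3 and C6 are gone. The aryl group is bonded directly to C6, an atom whose bonds change, on both sides of each reaction. Within that group, the fluorine of the 2-fluorophenyl member stands one ring bond from the ring carbon bonded to C6, and the trifluoromethyl group of the 3-(trifluoromethyl)phenyl member stands two ring bonds from that carbon.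

A reaction energy is, for both members, the difference between the reactant and the product, each at its lowest located minimum, left-hand side subtracted from right-hand side; a difference of 1.0 kcal/mol or less is too close to call; above that, the lower reaction energy is the more negative or less positive one; what is compared throughout is the electronic reaction energy at B3LYP-D3(BJ)/def2-SVP; the four numbers rest on the structures optimised in the gas phase. The 2-fluorophenyl member has a reaction energy of -36.6 kcal/mol in the gas phase, the 3-(trifluoromethyl)phenyl member one of -38.1 kcal/mol; the 3-(trifluoromethyl)phenyl member's reaction energy is the lower of the two, by 1.5 kcal/mol. The 2-fluorophenyl member's reaction energy in a conductor-like polarizable continuum model of toluene amounts to -36.1 kcal/mol, the 3-(trifluoromethyl)phenyl member's to -37.3 kcal/mol; the 3-(trifluoromethyl)phenyl member's reaction energy is the lower of the two, by 1.2 kcal/mol. Subtracting the 2-fluorophenyl member's reaction energy from the 3-(trifluoromethyl)phenyl member's gives the energy of a formal exchange: the 3-(trifluoromethyl)phenyl member's reaction forwards, the 2-fluorophenyl member's backwards. Between the gas phase and the conductor-like model of toluene the shifts in reaction energy are +0.5 kcal/mol for the 2-fluorophenyl member, +0.8 kcal/mol for the 3-(trifluoromethyl)phenyl member; the difference was -1.5 kcal/mol and becomes -1.2 kcal/mol: a change of 0.3 kcal/mol. In this class, where 122 pairs of 78 reactions are counted, by size, reaction energies shift by 0.9 kcal/mol in the median and differences change by 0.4 kcal/mol; eight in ten differences change by no more than 0.7 kcal/mol; ranking is possible in the gas phase for 107 pairs: in the conductor-like model of toluene the ranking comes out the same in 100, opposite in none, too close to call in 7; this pair was itself counted. For a pair of the class that was not counted, no correction is applied: the difference in the gas phase is taken over in the conductor-like model of toluene, and eight times out of ten that misses by 0.7 kcal/mol or less; the lower member stays the lower in 100 of 107 pairs that can be ranked; one reaction energy alone shifts by 0.9 kcal/mol in the median, at least double the 0.4 kcal/mol of a difference; the counts compare one setting with the other and give no verdict on the continuum model. For this pair the rule is off by 0.3 kcal/mol, a miss within the 0.7 kcal/mol that covers eight pairs in ten; in the gas phase as in the conductor-like model of toluene, the lower reaction energy belongs to the 3-(trifluoromethyl)phenyl member.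

How often such an estimate holds was counted on some computed cases of the class; for further cases it may hold less often.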